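`CC(C)C[N:1]1[C@@H]([C@@H](COC1)OCc1ccccc1)c1ccc(cc1)C.[CH3:2][Br:6]`

Two bonds concern us on this board, N1-C2 and C2-Br6, and we write the step out as drawn: `CC(C)C[N:1]1[C@@H]([C@@H](COC1)OCc1ccccc1)c1ccc(cc1)C.[CH3:2][Br:6]>>Cc1ccc([C@@H]2[C@H](OCc3ccccc3)COC[N@@+:1]2(CC(C)C)[CH3:2])cc1.[Br-:6]`. N1-C2 forms, and C2-Br6 breaks. The drawing shows a displacement of halide from an alkyl halide by a tertiary amine. Let us read the structures. N1 belongs to a six-membered ring that also holds one oxygen, and it bears an isobutyl group. On the left both partners are neutral; on the right N1 bears a formal positive charge, and Br6 stands alone as a bromide anion.

Now we ask how high the barrier of this step is, and what we mean by that. Which kind of energy do we quote? From which zero do we count? We have one saddle point, and we want to see how many numbers it carries.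

We need a convention before any number goes up: energies are gas-phase electronic energy, counted from the separated molecules, save where noted. The energies and coordinates come from a neural network potential named OrbMol v2. For our step the calculation gives a barrier that comes to 21.5 kcal/mol above the isolated molecules, in electronic energy. The barrier belongs to a single starting conformer.

Now we turn to the kinds of energy, moving on from the bare electronic energy. The treatment of low modes after Grimme gives each vibration an entropy between that of a harmonic oscillator and that of a free rotor, the softer the vibration the closer to the rotor, while zero-point energy and enthalpy stay harmonic. Free energy (298 K, 1 atm, low modes after Grimme) instead of electronic energy raises the barrier from the separate molecules by 14.4 kcal/mol. Next to our first entry we write a barrier that comes to 35.9 kcal/mol above the separated molecules, in free energy.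

Now the zero. What do we take as the reference when two partners meet? The substrate and the bromomethane can be taken as separate molecules, or as the one assembly that they form. The electronic barrier is 7.2 kcal/mol higher from the two partners' complex than from the separate molecules. That second zero gives a barrier that comes to 28.7 kcal/mol above the partners' complex, in electronic energy. Our last entry on the board is a barrier that comes to 31.2 kcal/mol above the complex of the two partners, in free energy. The potential imitates ωB97M-V in def2-TZVPD.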